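The methyl member: `C[C:4]#[N+:5][O-:1].C[C:2](c1ncco1)=[O:9]>>C[C:4]1=[N:5][O:1][C@@:2](C)(c2ncco2)[O:9]1`

The hydrogen member: `[CH:4]#[N+:5][O-:1].C[C:2](c1ncco1)=[O:9]>>C[C@:2]1(c2ncco2)[O:1][N:5]=[CH:4][O:9]1`

Taken from left to right as drawn, each of the two reactions is a 1,3-dipolar cycloaddition of a nitrile oxide to a carbonyl group.

The single change between the two structures is the group on C4: the methyl member carries a methyl group there, the hydrogen member a hydrogen atom. The left-hand side of each reaction holds two separate molecules. One is the nitrile oxide, a chain of C4, N5 and O1 with a triple bond C4-N5, a positive formal charge on N5 and a negative formal charge on O1. The other is the same ketone in both members, with a double bond O9-C2; its C2 bears a methyl group and an oxazole ring. The right-hand side holds one neutral molecule, which contains a ring of five atoms: C4, N5, O1, C2 and O9. Two bonds are new on that side, C4-O9 and O1-C2. C4-N5 drops to a double bond, O9-C2 drops to a single bond, and the formal charges on N5 and O1 are gone. On the left-hand side the varied group stands on the carbon of the C4-N5 triple bond. On the right-hand side it stands on the ring carbon C4, which holds the double bond to N5 and the new bond to O9. In each member, on each side, the group is attached directly to an atom whose bonds change.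

The reaction energies compared are electronic ones, for the gas phase; a difference of 1.0 kcal/mol or less is too close to call; above that, the lower reaction energy is the more negative or less positive one; the same structures, those optimised at B3LYP-D3(BJ)/def2-SVP, are used at both levels; both reaction energies are defined alike: the difference between the separate, relaxed molecules of the two sides, with the left-hand side subtracted.

For the reaction energy at B3LYP-D3(BJ)/def2-SVP the calculation returns -29.8 kcal/mol for the methyl member and -28.0 kcal/mol for the hydrogen member; the two differ by 1.8 kcal/mol, with the methyl member the lower.

At B3LYP-D3(BJ)/def2-TZVP, -25.9 kcal/mol is computed as the reaction energy of the methyl member, -24.5 kcal/mol as that of the hydrogen member; the two differ by 1.4 kcal/mol, with the methyl member the lower.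

The hydrogen member's reaction energy less the methyl member's equals the energy of an exchange on paper, in which the hydrogen member's reaction runs forwards and the methyl member's backwards.

Between B3LYP-D3(BJ)/def2-SVP and B3LYP-D3(BJ)/def2-TZVP the shifts in reaction energy are +3.9 kcal/mol for the methyl member, +3.5 kcal/mol for the hydrogen member; that takes the difference from +1.8 kcal/mol to +1.4 kcal/mol: a change of 0.4 kcal/mol.

The count for this class covers 42 pairs built from 42 reactions: signs aside, the median is 3.7 kcal/mol for a reaction energy's shift and 0.5 kcal/mol for a difference's change, and 0.8 kcal/mol bounds the change in eight pairs out of ten; ranking is possible at B3LYP-D3(BJ)/def2-SVP for 40 pairs: at B3LYP-D3(BJ)/def2-TZVP the ranking comes out the same in 35, opposite in none, too close to call in 5; this pair was itself counted for the class.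

If a further pair from the class is to be judged, take the difference at B3LYP-D3(BJ)/def2-TZVP to be its value at B3LYP-D3(BJ)/def2-SVP: within 0.8 kcal/mol of that value eight times out of ten; in 35 of the 40 ranked pairs the lower member stays the same; for a single reaction energy the median shift is 3.7 kcal/mol: at least twice a difference's 0.5 kcal/mol; what is measured is the change of level, not the error of either level.

Held against that rule, this pair's difference changes by 0.4 kcal/mol, within the rule's 0.8 kcal/mol; and the methyl member keeps the lower reaction energy from B3LYP-D3(BJ)/def2-SVP to B3LYP-D3(BJ)/def2-TZVP.

How often such an estimate holds was counted on some computed cases of the class; for further cases it may hold less often.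

On the same geometries the more reliable ωB97M-V/def2-TZVP gives reaction energies of -38.2 kcal/mol for the methyl member and -35.8 kcal/mol for the hydrogen member.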